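Bonds to track in `C=[C:6]1[O:1][C:5](=O)[C@:8]1(C)C(=O)C(F)(F)F>>C=[C:6]=[C:8](C)C(=O)C(F)(F)F.O=[C:5]=[O:1]`: C8-C5 and O1-C6, both of which break. As drawn, from left to right, this step is a loss of carbon dioxide from a 4-alkylidene beta-lactone to an allene.

The reactant is a four-membered lactone ring with an exocyclic methylene. C5 is the lactone carbonyl carbon, bonded to O1 and C8 and carrying its own carbonyl oxygen. O1 links C5 to C6. C6 carries the exocyclic methylene and is bonded to C8. C8 is a quaternary stereocentre: besides C5 and C6 it bears a methyl group and a trifluoroacetyl group, attached through that group's carbonyl carbon.

With C8-C5 and O1-C6 gone, the ring is open and the structure falls into two molecules. C5-O1 rises to a double bond, and C5 leaves as carbon dioxide, with O1 as one of its two oxygens. C8-C6 rises to a double bond, which gives C6 a double bond on each side, one to the methylene carbon and one to C8, and C8 is now the allene end that bears the methyl and trifluoroacetyl groups.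

Both barriers are electronic energies in the gas phase, counted from the reactant at its lowest located minimum, on geometries from B3LYP-D3(BJ)/def2-SVP. This step's barrier reads 44.9 kcal/mol at M06-2X/def2-TZVP and 44.5 kcal/mol at ωB97M-V/def2-TZVP, a move by -0.4 kcal/mol. In its class, 60 steps computed alike, the same change comes to -1.1 kcal/mol in the median and to between -1.4 kcal/mol and -0.7 kcal/mol in eight of ten: this step lies over the upper end of that span. The barrier at M06-2X/def2-TZVP with the class's median added came within 0.4 kcal/mol of the barrier at ωB97M-V/def2-TZVP in eight of ten or more of these steps: allow for as much on a next step of the class. This step itself: 44.9 kcal/mol at M06-2X/def2-TZVP against 44.5 kcal/mol at ωB97M-V/def2-TZVP, 0.4 kcal/mol apart; with the median added 43.8 kcal/mol, 0.7 kcal/mol apart: outside the allowance; for this one step adding the median widens the miss. This step is one of the 60 steps counted.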